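`[CH2:6]=[S+:2][O-:9].CN(C)C(=O)C[C:5]#[CH:8]`

The bonds to make are C6-C8 and O9-C5, in the reaction `[CH2:6]=[S+:2][O-:9].CN(C)C(=O)C[C:5]#[CH:8]>>CN(C)C(=O)C[C:5]1=[CH:8][CH2:6][S:2][O:9]1`. Nothing drawn here has to break outright: C6-S2 drops to a single bond, and C8-C5 drops from a triple to a double bond. As drawn, from left to right, this step is a 1,3-dipolar cycloaddition of a sulfine (a thiocarbonyl oxide) to an alkyne. Partner A is `[CH2:6]=[S+:2][O-:9]`, which bears S2, C6 and O9, and partner B is `[CH:8]#[C:5]CC(=O)N(C)C`, which bears C5 and C8.

Now look at what sits on those atoms. C6 is a methylene end with two hydrogens. O9 carries the formal negative charge and S2 the formal positive one. On the other side, C8 is the alkyne end with its one hydrogen, and C5 carries a methylene that leads to the dimethylamide group. The product holds a five-membered ring with sulfur and oxygen side by side. That leaves some plain questions. Do C6 and O9 reach the alkyne at the same pace, or does one new bond run ahead? Where between the two ends of the path does the saddle point lie? Which partner gives electrons to the other? And how high is the climb?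

The saddle point has 2.08 Å for C6-C8 and 2.44 Å for O9-C5 at the transition state. In the product the same pair stands at a C6-C8 distance of 1.51 Å at the product end of the path and an O9-C5 distance of 1.36 Å. Bond orders are Wiberg bond orders in the IAO basis and charges are IAO charges, at B3LYP-D3(BJ)/def2-SVP. Along the path C6-C8 changes before O9-C5. In numbers, C6-C8 has made 40% of its change in bond order at the transition state, while O9-C5 has made 20% of its change in bond order. The saddle point is early, and the path has a single stage.

Turning to the electrons, the gap from the HOMO of partner B to the LUMO of partner A at B3LYP-D3(BJ)/def2-SVP, 4.4 eV, is smaller than the gap from the HOMO of partner A to the LUMO of partner B at B3LYP-D3(BJ)/def2-SVP, 7.6 eV. As for charge, partner B has given up 0.08 e of charge at the transition state.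

Now the cost. Unless something else is named, an energy here is a free energy (harmonic, 1 M) at ωB97M-V/def2-TZVP on geometries from B3LYP-D3(BJ)/def2-SVP in the gas phase and a barrier is counted from the separated molecules. The climb comes out as a barrier of 32.2 kcal/mol at ωB97M-V/def2-TZVP//B3LYP-D3(BJ)/def2-SVP in the gas phase, in free energy (harmonic, 1 M), above the separated molecules. And with a solvent model around the molecules? The barrier, counted from the separated molecules, rises by 2.2 kcal/mol on the way from the gas phase into the SMD (solvation model based on density) continuum model of acetonitrile, at B3LYP-D3(BJ)/def2-SVP, in electronic energy. Back in the gas phase, the step closes with a -38.7 kcal/mol reaction energy at ωB97M-V/def2-TZVP//B3LYP-D3(BJ)/def2-SVP in the gas phase, in free energy (harmonic, 1 M), between the separate, relaxed molecules of the two sides.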